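The first thing the forecaster thought on seeing `C/[CH:1]=[CH:8]/[CH:7]=[CH2:3].CCOC(=O)C[CH:4]=[O:5]>>CCOC(=O)C[C@H:4]1[C@H:1](C)[CH:8]=[CH:7][CH2:3][O:5]1` was that the carbonyl group of the aldehyde should be strongly polarized, with C4 as its electrophilic end and O5 as its nucleophilic end. The step drawn here, read from left to right, is a hetero-Diels-Alder reaction of a diene with a heterodienophile. Partner A is `[CH2:3]=[CH:7]/[CH:8]=[CH:1]/C`, which bears C1, C3, C7 and C8, and partner B is `CCOC(=O)C[CH:4]=[O:5]`, which bears C4 and O5. Partner A carries a methyl group on C1, and partner B carries a methylene group bearing the ester on C4. The drawn product has a ring of six atoms: C1, C8, C7, C3, O5 and C4. C1-C4 and C3-O5 are the new bonds that close this ring. C8-C7 rises to a double bond, while C1-C8, C7-C3 and C4-O5 each drop to a single bond.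

The forecaster reasoned that the ester group one carbon away from C4 should pull electron density further away from that atom. It reasoned that the methyl group on C1 should donate electron density to that terminus and make C1 the most nucleophilic carbon of the diene, a premise that is probably mistaken, since a methyl group there usually makes the far terminus, C3, the more nucleophilic end. From that premise the forecaster concluded that C1 should reach for C4 as the natural pairing of an electron-rich atom with an electron-poor one. The forecaster expected C3-O5 to stay long as a bond between two comparatively electron-rich atoms. It expected C1-C4 to be the shorter of the two forming bonds at the transition state. The forecaster judged that one bond well formed and the other still long would give a transition state central overall. On the height of the barrier, the forecaster argued that a carbonyl group should be a poorer partner than an alkene. It reasoned that the carbon-oxygen pi bond should be strong and the orbital match only moderate. It also expected an entropic penalty for bringing two molecules together into one ordered transition state.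

Now the computed structure. The path runs in one stage, through a saddle point with a single imaginary frequency of 527i cm-1. The optimised transition state has C1-C4 measuring 2.08 Å at the transition state. The forecast of 2.05 Å for C1-C4 came out 0.03 Å too short, which counts as a hit. At the other new bond it has C3-O5 measuring 2.00 Å. The forecast of 2.35 Å for C3-O5 came out 0.35 Å too long. The guess that C1-C4 would be the shorter of the two forming bonds did not hold. The ring then closes with C1-C4 measuring 1.54 Å at the product end of the path and C3-O5 measuring 1.41 Å.

The charges are IAO charges and the bond orders are of Wiberg's kind, in the IAO basis, at B3LYP-D3(BJ)/def2-SVP. The saddle point shows a bond order of 0.46 for C1-C4 at the transition state and a bond order of 0.38 for C3-O5. The carbon chain of the diene carries a bond order of 1.39 for C1-C8, a bond order of 1.44 for C8-C7 and a bond order of 1.45 for C7-C3. The carbonyl bond stands with a bond order of 1.43 for C4-O5. C1-C4 has made 47% of its change in bond order, and C3-O5 has made 39% of its change in bond order. On average the two forming bonds stand at 43% of their change in bond order, with a synchronicity of 0.91 at the transition state. The blind forecast that the transition state would be central holds: the transition state is central.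

Partner A has given up 0.22 e of charge at the transition state, and partner B has taken up 0.22 e of charge at the transition state. The frontier orbitals place the HOMO of partner A at -6.2 eV at B3LYP-D3(BJ)/def2-SVP and the LUMO of partner B at -1.1 eV at B3LYP-D3(BJ)/def2-SVP. Of the two pairings of occupied and empty orbitals, the gap from the HOMO of partner B to the LUMO of partner A at B3LYP-D3(BJ)/def2-SVP, 6.6 eV, is larger than the gap from the HOMO of partner A to the LUMO of partner B at B3LYP-D3(BJ)/def2-SVP, 5.1 eV.

The energy of the step comes next. Unless something else is named, barriers are counted from the separated molecules and given in free energy (low modes after Grimme, 1 atm), in the gas phase, at B3LYP-D3(BJ)/def2-TZVP//B3LYP-D3(BJ)/def2-SVP. The 27.5 kcal/mol of electronic energy to distort partner A, the 16.6 kcal/mol of electronic energy to distort partner B and the electronic interaction energy of -25.8 kcal/mol between them add up to the barrier of 18.3 kcal/mol in electronic energy above the separated molecules at B3LYP-D3(BJ)/def2-SVP in the gas phase. At B3LYP-D3(BJ)/def2-SVP, in electronic energy, the SMD (solvation model based on density) continuum model of toluene in place of the gas phase raises the barrier, counted from the separated molecules, by 2.0 kcal/mol. At B3LYP-D3(BJ)/def2-SVP, in electronic energy, the SMD (solvation model based on density) continuum model of acetonitrile in place of the gas phase raises the barrier, counted from the separated molecules, by 3.0 kcal/mol. The balance of the whole step is a 1.4 kcal/mol reaction energy at B3LYP-D3(BJ)/def2-TZVP//B3LYP-D3(BJ)/def2-SVP in the gas phase, in free energy (low modes after Grimme, 1 atm), between the separate, relaxed molecules of the two sides. Now the free-energy barrier across the methods. Keeping the structures of the saddle point and of the minima on both sides as B3LYP-D3(BJ)/def2-SVP gave them, the barrier in free energy (low modes after Grimme, 1 atm) above the separated molecules in the gas phase is 35.4 kcal/mol at B3LYP-D3(BJ)/def2-SVP, 40.7 kcal/mol at M06-2X/6-311+G(d,p), 37.4 kcal/mol at PBE0-D3(BJ)/def2-TZVP, 43.5 kcal/mol at ωB97X-D/def2-TZVP and 40.3 kcal/mol at B3LYP-D3(BJ)/def2-TZVP. The blind forecast of 31.0 kcal/mol for the barrier in free energy (low modes after Grimme, 1 atm) above the separated molecules at B3LYP-D3(BJ)/def2-TZVP//B3LYP-D3(BJ)/def2-SVP in the gas phase came out 9.3 kcal/mol too low. For steps of this kind the more reliable ωB97M-V/def2-TZVP puts the reaction energy about 8 kcal/mol lower than B3LYP-D3(BJ)/def2-TZVP does, which would make it about -7 kcal/mol in free energy for this step. In free energy the step is therefore downhill, not uphill.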